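`CO[c:7]1[cH:2][cH:1]oc(=O)[cH:3]1.CO[C:9]#[C:4]C>>CO[C:7]1=[CH:2][C@H:1]2OC(=O)[C@@H:3]1[C:9](OC)=[C:4]2C`

`O=c1o[cH:1][cH:2][c:7](C(F)(F)F)[cH:3]1.CO[C:9]#[C:4]C>>CO[C:9]1=[C:4](C)[C@@H:1]2OC(=O)[C@H:3]1[C:7](C(F)(F)F)=[CH:2]2`

The pair shown is made of two reactions of a single class: from left to right as drawn, a Diels-Alder reaction of a 2-pyrone with an alkyne each time.

The methoxy member and the trifluoromethyl member start from the same alkyne, which carries a methoxy group on C9 and a methyl group on C4. The other partner on the left-hand side of each reaction is a pyrone, a six-membered ring that holds one ring oxygen and a carbonyl group. In this ring the oxygen links C1 to the carbonyl carbon, the carbonyl carbon is bonded to C3, C3 and C2 are both bonded to C7, and C2 is bonded to C1. The right-hand side of each reaction holds one bicyclic lactone. Its bridgeheads are C1 and C3, joined by three bridges: the ring oxygen with the carbonyl carbon, C2 with C7, and C4 with C9. Two bonds are new on the right-hand side, C3-C9 and C1-C4, and as drawn none is gone. The triple bond C9-C4 is a double bond there, C3-C7 and C2-C1 each drop to a single bond, and C7-C2 rises to a double bond. The one group that is changed sits on C7 on both sides: a methoxy group in the methoxy member, a trifluoromethyl group in the trifluoromethyl member. C7 is itself an atom whose bonds change, and it stands next to C3, where a new bond forms. C2 lies between C7 and C1, the other atom that gains a new bond.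

One definition serves both members: right-hand side less left-hand side, taken between the separate, relaxed molecules of the two sides; which member has the lower, that is the more negative, reaction energy is said only for differences above 1.0 kcal/mol; in the solvent model no structure is relaxed again: reactants and products stand as optimised in the gas phase; the four reaction energies are electronic energies, computed at B3LYP-D3(BJ)/def2-SVP.

For the reaction energy in the gas phase the calculation returns -40.2 kcal/mol for the methoxy member and -46.2 kcal/mol for the trifluoromethyl member: the trifluoromethyl member is lower in reaction energy by 6.0 kcal/mol.

In a conductor-like polarizable continuum model of acetonitrile the methoxy member shows a reaction energy of -38.1 kcal/mol, the trifluoromethyl member one of -45.0 kcal/mol: the trifluoromethyl member is lower in reaction energy by 6.9 kcal/mol.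

Subtracting the methoxy member's reaction energy from the trifluoromethyl member's gives the energy of a formal exchange: the trifluoromethyl member's reaction forwards, the methoxy member's backwards.

Putting the conductor-like model of acetonitrile in place of the gas phase shifts the methoxy member's reaction energy by +2.1 kcal/mol and the trifluoromethyl member's by +1.2 kcal/mol; the difference reads -6.0 kcal/mol in the gas phase and -6.9 kcal/mol in the conductor-like model of acetonitrile and so changes by 0.9 kcal/mol.

The count for this class covers 533 pairs built from 315 reactions: the median shift of a reaction energy is 2.0 kcal/mol in size, the median change of a difference 0.5 kcal/mol; eight in ten differences change by 0.9 kcal/mol or less; a lower member is named in the gas phase in 414 pairs; in the conductor-like model of acetonitrile that member stays lower in 383, gives way in none, and the call is too close in 31; that count includes this pair.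

In the case of one more pair from this class, the difference in the gas phase is kept as the estimate in the conductor-like model of acetonitrile, with 0.9 kcal/mol either way covering eight cases out of ten; of the 414 ranked pairs the ranking survives in 383; the 0.5 kcal/mol of a difference compares with 2.0 kcal/mol for a reaction energy on its own: at least double; what is measured is the change of medium, not the error of the continuum model.

This pair's own difference changes by 0.9 kcal/mol between the two settings, within the rule's 0.9 kcal/mol; and the trifluoromethyl member keeps the lower reaction energy from the gas phase to the conductor-like model of acetonitrile.

How often such an estimate holds was counted on some computed cases of the class; for further cases it may hold less often.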